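Begin at the reactant end of the path, before any bond has started to change, and keep your eye on the labels. Written out, the step is `CC(C)/[CH:8]=[S+:9]/[O-:6].Fc1cccc([CH:2]=[CH2:7])c1>>CC(C)[C@@H:8]1[S:9][O:6][C@H:2](c2cccc(F)c2)[CH2:7]1`. The step drawn here, read from left to right, is a 1,3-dipolar cycloaddition of a sulfine (a thiocarbonyl oxide) to an alkene.

What do you have in front of you? On the left stand two separate molecules. The sulfine, `CC(C)/[CH:8]=[S+:9]/[O-:6]`, brings a chain of three reacting atoms: C8, S9 and O6. C8 is double-bonded to S9, and S9 carries O6. The drawing gives S9 a formal positive charge and O6 a formal negative charge. What sits on C8? One hydrogen and an isopropyl group, bonded to C8 through its branching carbon.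

The alkene, `[CH2:7]=[CH:2]c1cccc(F)c1`, brings the other two reacting atoms, C2 and C7, joined by a double bond. C7 is a methylene end, carrying two hydrogens. C2 carries one hydrogen and a phenyl ring. That ring bears a fluorine at the meta position, counted from the ring carbon bonded to C2. The fluorine therefore stands on the ring and on neither of the reacting atoms.

Now, which atoms find each other? Read it off the product, `CC(C)[C@H:8]1[CH2:7][C@@H:2](c2cccc(F)c2)[O:6][S:9]1`. C8 is bonded to C7, and O6 is bonded to C2. Those are the two new bonds: C8-C7 forms at the carbon end of the sulfine, and O6-C2 forms at its oxygen end. What becomes of the double bonds? C8-S9 drops to a single bond, and C7-C2 drops to a single bond. Does anything break outright? No: every pair of atoms bonded on the left is still bonded on the right. S9 and O6 stay joined, drawn with a single line on both sides, and the formal charges are gone from the drawing.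

The product is a saturated ring of five atoms, running S9, O6, C2, C7, C8 and back to S9. The isopropyl group stays on C8 and the fluorinated phenyl ring stays on C2, with the methylene C7 between those two carbons. Both C8 and C2 are drawn as stereocentres.

Between the two ends lies the saddle point, and there the reacting atoms form a ring of five atoms, in the endo shape.

Counted from the complex of the two partners, the energies are electronic, at B3LYP-D3(BJ)/def2-SVP in the gas phase; how far a bond has come is measured by the share made of its change in Wiberg bond order from end to end of the path. The step has a barrier of 13.9 kcal/mol and a reaction energy of -33.3 kcal/mol. At the saddle point C8-C7 measures 2.11 Å (bond order 0.45) and O6-C2 measures 2.46 Å (bond order 0.20). The 299 steps of its class, computed alike, have a median of 37% for how far the two forming bonds have come at the saddle point, and eight of ten lie between 33% and 39%; here it is 33% on the mean: this step lies at the lower edge of that span, within a point of its end. Halved at the median of their reaction energies, -30.6 kcal/mol, these steps show a median of 36% at the saddle points of the more downhill half and of 38% in the other half: in this class the bonds have come less far at the saddle points of the more downhill steps; this step is of the more downhill half. Three classes computed alike, in the order of their median reaction energies, each with that median and with the median of how far the bonds have come at its saddle points: a 1,3-dipolar cycloaddition of a nitrile oxide to an alkene, 1,461 steps: -34.6 kcal/mol, 26%; this step's class, 299 steps: -30.6 kcal/mol, 37%; a loss of dihydrogen from a five-membered ring (a 1,4-elimination across the ring), 128 steps: +10.1 kcal/mol, 47%. A next step of this step's class has 4 points to allow for around the class's median: eight of ten or more of its steps keep within that; less far the more downhill that next step is. The def2-SVP basis is too small for the bonds of oxidised sulfur. With the geometries unchanged, a better level, ωB97M-V/def2-TZVP, gives this step a barrier of 22.2 kcal/mol and a reaction energy of -29.1 kcal/mol. At ωB97M-V/def2-TZVP the median reaction energy for this step's class would be about -27 kcal/mol in place of -30.6 kcal/mol. At ωB97M-V/def2-TZVP the median reaction energy for the 1,3-dipolar cycloaddition of a nitrile oxide to an alkene would be about -45 kcal/mol in place of -34.6 kcal/mol.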